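Which groups sit on or next to the reacting atoms of `C[S@+:9]([CH2:3][C:4](C1OCCO1)=[CH2:7])[CH2-:1]>>C[S:9][CH2:1][CH2:7][C:4](C1OCCO1)=[CH2:3]`? Sulfur S9 carries a positive charge and three carbon groups: a methyl group, the allylic methylene C3, and C1, a methylene with a negative charge. C3 is joined to C4, and C4 is double-bonded to the terminal methylene C7. C4 also bears a five-membered ring with two oxygen atoms, attached through the ring carbon that lies between those oxygens.

The step drawn here, read from left to right, is a [2,3]-sigmatropic rearrangement of an allylic sulfonium or ammonium ylide.

Which bonds change between the labelled atoms? C7-C1 forms and C3-S9 breaks. C4-C3 rises to a double bond, and C7-C4 drops to a single bond. At the saddle point, C1, S9, C3, C4 and C7 form a ring of five atoms.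

What is new in the product `[CH2:3]=[C:4]([CH2:7][CH2:1][S:9]C)C1OCCO1`? S9 is now a neutral sulfur bearing the methyl group and C1. The two-carbon chain of C1 and C7 links it to C4, and C3 is the terminal methylene of the double bond.

Gas phase, electronic energies, barriers from the reactant at its lowest located minimum; the geometries come from B3LYP-D3(BJ)/def2-SVP. The barrier of this step: 3.4 kcal/mol at B3LYP-D3(BJ)/def2-SVP; 8.4 kcal/mol at ωB97M-V/def2-TZVP; the move, +5.0 kcal/mol. The 67 steps of its class computed alike show +6.1 kcal/mol in the median for that change, eight of ten between +4.2 kcal/mol and +8.8 kcal/mol: this step lies inside that span. The ωB97M-V/def2-TZVP barrier of a next step computed alike is estimated from its B3LYP-D3(BJ)/def2-SVP barrier by adding the class's median, and 2.7 kcal/mol is the allowance: it held in eight of ten or more of these steps. This step's own barriers, 3.4 kcal/mol at B3LYP-D3(BJ)/def2-SVP and 8.4 kcal/mol at ωB97M-V/def2-TZVP, differ by 5.0 kcal/mol; with the median added the sum reads 9.5 kcal/mol and misses by 1.1 kcal/mol: within the allowance. This step is itself among the 67 steps counted.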